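The benzyl member: `c1ccc(C[C@H:3]2[CH:7]=[CH:1][CH2:5]2)cc1>>c1ccc(C/[CH:3]=[CH:7]/[CH:1]=[CH2:5])cc1`

The 3-fluorophenyl member: `Fc1cccc([C@@H:3]2[CH:7]=[CH:1][CH2:5]2)c1>>Fc1cccc(/[CH:3]=[CH:7]/[CH:1]=[CH2:5])c1`

The two reactions drawn here belong to one class: read from left to right, each is an electrocyclic ring opening of a cyclobutene.

What stays the same in both: the core is a cyclobutene, a four-membered carbon ring holding one double bond, and it carries one substituent. The labels run the same way in both. C3 is the ring carbon with the substituent, and it also bears one hydrogen. C7 and C1 are the two alkene carbons, with C7 attached to C3. C5 is the ring methylene, joined to C1 and to C3. The bond that breaks is C3-C5, a ring single bond. Nothing new is joined. C3-C7 rises to a double bond, C1-C5 rises to a double bond, and C7-C1 drops to a single bond. What differs is the group on C3, which sits directly on one end of the bond that breaks. In the benzyl member that group is a methylene carrying a phenyl ring, with the methylene carbon attached to C3. In the 3-fluorophenyl member an aryl ring is attached straight to C3, with fluorine at the meta position of that ring. The products are open-chain conjugated dienes ending in a methylene at C5: the benzyl member gives a phenyl-substituted pentadiene, the 3-fluorophenyl member an aryl butadiene, each drawn trans about C3-C7.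

The two barriers have the same kind of zero: the reactant at its lowest located minimum; a gap is called only where it is larger than 1.0 kcal/mol; the level and the medium stay the same throughout: B3LYP-D3(BJ)/def2-SVP, in the gas phase; the geometries come from B3LYP-D3(BJ)/def2-SVP for both kinds of energy, the harmonic frequencies from the same level; 298.15 K and 1 atm, ideal gas, are the conditions of the free energies.

In electronic energy, the benzyl member has a barrier of 33.4 kcal/mol and the 3-fluorophenyl member one of 27.6 kcal/mol; the gap is 5.8 kcal/mol, and the lower barrier is the 3-fluorophenyl member's.

In free energy one finds a barrier of 31.1 kcal/mol for the benzyl member and of 26.2 kcal/mol for the 3-fluorophenyl member; the 3-fluorophenyl member's is the lower by 4.9 kcal/mol.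

From electronic energy to free energy the benzyl member's barrier moves by -2.3 kcal/mol and the 3-fluorophenyl member's by -1.4 kcal/mol; the 3-fluorophenyl member's barrier less the benzyl member's makes a gap of -5.8 kcal/mol before the change and of -4.9 kcal/mol after, a move of 0.9 kcal/mol.

For the 177 pairs counted in this class, which 120 reactions make up, a gap moves by 0.4 kcal/mol in the median where a barrier moves by 1.7 kcal/mol (sizes alone), and by 0.7 kcal/mol or less in eight pairs of ten; among the 110 pairs with a called gap in electronic energy the order is the same in free energy for 100, the other way round for none and too close to call for 10; this pair is one of those counted.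

Turning to a further pair of the class, the estimate of the gap in free energy is the gap in electronic energy, to within 0.7 kcal/mol in eight cases of ten; the barriers themselves move at least twice as far: 1.7 kcal/mol in the median against 0.4 kcal/mol; none of these numbers says how accurate the harmonic treatment is.

Worked on this pair: a move of 0.9 kcal/mol, beyond the allowance of 0.7 kcal/mol; the 3-fluorophenyl member has the lower barrier in electronic energy and in free energy alike: the order holds.

How often such an estimate holds was counted on some computed cases of the class; for further cases it may hold less often.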